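`CC[C:4]#[N+:6][O-:9].CO/[CH:8]=[CH:1]/C#N`

Two bonds have to be made, C4-C8 and O9-C1. Nothing has to be broken outright. I write that down and move on.

Who brings what? The one molecule is `CC[C:4]#[N+:6][O-:9]`. It holds C4, N6 and O9 in a row, with an ethyl group on C4, a formal positive charge on N6 and a formal negative charge on O9. The other molecule is `CO/[CH:8]=[CH:1]/C#N`. C8 bears the methoxy group. C1 bears the cyano group.

Now I join the ends. C4-C8 forms. O9-C1 forms. C4-N6 is drawn triple and drops to a double bond. C8-C1 is drawn double and drops to a single bond. The formal charges on N6 and O9 are gone in the product, `CC[C:4]1=[N:6][O:9][C@H:1](C#N)[C@H:8]1OC`. At the saddle point the reacting atoms C4, N6, O9, C1 and C8 form a ring of five atoms. Good. The step is clear.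

The saddle point and the minima on both sides were optimised at B3LYP-D3(BJ)/def2-SVP in the gas phase. Every other level here is a single point on those structures. Before any energy I fix my convention: energies are given in electronic energy at B3LYP-D3(BJ)/def2-SVP in the gas phase, unless something else is named, and a barrier is counted from the separated molecules.

What is open? How high is the barrier? By how much does the number differ when I change the level? And what is the reaction energy at each level? I leave all three unanswered until the calculation speaks.

Shifts come ahead of the barriers. I start by keeping the name in front and changing the basis set. In electronic energy in the gas phase, the change from B3LYP-D3(BJ)/def2-SVP to B3LYP-D3(BJ)/6-31G(d)//B3LYP-D3(BJ)/def2-SVP lowers the barrier, counted from the separated molecules, by 1.4 kcal/mol.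

Then I go to a level with another name in front. In electronic energy in the gas phase, the change from B3LYP-D3(BJ)/def2-SVP to PBE0-D3(BJ)/def2-SVP//B3LYP-D3(BJ)/def2-SVP moves the barrier, counted from the separated molecules, by 0.1 kcal/mol, which counts as about the same.

One level remains. In electronic energy in the gas phase, the change from B3LYP-D3(BJ)/def2-SVP to M06-2X/6-311+G(d,p)//B3LYP-D3(BJ)/def2-SVP raises the barrier, counted from the separated molecules, by 6.0 kcal/mol.

Now the barriers themselves, same order. At the geometry's own level I find a barrier of 13.6 kcal/mol in electronic energy above the separated molecules at B3LYP-D3(BJ)/def2-SVP in the gas phase. The next entry is a barrier of 12.3 kcal/mol in electronic energy above the separated molecules at B3LYP-D3(BJ)/6-31G(d)//B3LYP-D3(BJ)/def2-SVP in the gas phase. After that I note a barrier of 13.5 kcal/mol in electronic energy above the separated molecules at PBE0-D3(BJ)/def2-SVP//B3LYP-D3(BJ)/def2-SVP in the gas phase. The list closes with a barrier of 19.6 kcal/mol in electronic energy above the separated molecules at M06-2X/6-311+G(d,p)//B3LYP-D3(BJ)/def2-SVP in the gas phase.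

The reaction energies get their own pass. The optimised structures yield a reaction energy in electronic energy between the separate, relaxed molecules of the two sides at B3LYP-D3(BJ)/def2-SVP in the gas phase that comes to -28.5 kcal/mol. I go on to a reaction energy in electronic energy between the separate, relaxed molecules of the two sides at B3LYP-D3(BJ)/6-31G(d)//B3LYP-D3(BJ)/def2-SVP in the gas phase that comes to -32.5 kcal/mol. Third in line stands a reaction energy in electronic energy between the separate, relaxed molecules of the two sides at PBE0-D3(BJ)/def2-SVP//B3LYP-D3(BJ)/def2-SVP in the gas phase that comes to -34.3 kcal/mol. My final entry is a reaction energy in electronic energy between the separate, relaxed molecules of the two sides at M06-2X/6-311+G(d,p)//B3LYP-D3(BJ)/def2-SVP in the gas phase that comes to -34.9 kcal/mol.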